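The reactant `O=[C:1]1[CH2:3][C@@:9](c2ccccn2)(C(F)(F)F)[O:8]1` is built on a four-membered ring. C1 is the carbonyl carbon of the lactone and carries the oxygen that lies outside the ring. C3, its neighbour, is a methylene group. C9 is a quaternary carbon: it bears a trifluoromethyl group and a pyridyl ring attached through the carbon next to the ring nitrogen, and it is joined to C3 and to the ring oxygen O8. O8 closes the ring back to C1.

The step as drawn is `O=[C:1]1[CH2:3][C@@:9](c2ccccn2)(C(F)(F)F)[O:8]1>>O=[C:1]=[CH2:3].FC(F)(F)[C:9](c1ccccn1)=[O:8]`. The step drawn here, read from left to right, is a [2+2] cycloreversion of a beta-lactone to a ketene and a carbonyl compound. Reading the two sides against each other, C3-C9 and O8-C1 break. C3-C1 rises to a double bond in the ketene, and C9-O8 rises to a double bond in the ketone, which keeps the trifluoromethyl group and the pyridyl ring on C9. No new bond forms between atoms that were apart.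

The forecaster reasoned that the trifluoromethyl group would disfavour positive charge at C9. It reasoned that the carbonyl at C1 would stabilise negative charge at C3 through enolate-like delocalization. Lengthening C3-C9 was thought to leave C3 enolate-like and C9 an electrophilic centre that the pyridyl ring could partly support. Cleaving O8-C1 first would put acylium character on C1 beside a methylene unable to donate, and the forecaster judged that less favourable. The forecaster expected C3-C9 to stretch well ahead of O8-C1, with O8-C1 letting go only on the far side of the transition state. It concluded that the path would run in two stages. The forecaster argued that a markedly uphill step should place the transition state late, close to the products. The forecaster reasoned that the trifluoromethyl group would weaken C3-C9 slightly, but that the cycloreversion would still be demanding.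

The two ring bonds that break are what to follow along the path from the reactant end, and both their lengths and their bond orders can be read at each point. Barriers are counted from the minimum at the reactant end of the path; unless something else is named they are given in electronic energy, in the gas phase, at B3LYP-D3(BJ)/def2-SVP. Bond orders are Wiberg bond orders in the IAO basis and charges are IAO charges.

On the way up, the two ring bonds are the place to look. At 25% of the stretch of the path in which the bonds change the electronic energy at B3LYP-D3(BJ)/def2-SVP in the gas phase is 32.0 kcal/mol above the minimum at the reactant end of the path, with C3-C9 at 1.80 Å (bond order 0.82), O8-C1 at 1.55 Å (0.80).

How far along this stretch does the transition state stand? The transition state lies at 60% of the stretch of the path in which the bonds change. The blind forecast that the transition state would be late holds: judged by how far the bond changes have come, the transition state is late.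

How high is that saddle point? The calculation gives a 54.8 kcal/mol barrier in electronic energy above the minimum at the reactant end of the path at B3LYP-D3(BJ)/def2-SVP in the gas phase. Beside it stands a 59.3 kcal/mol barrier in electronic energy above the minimum at the reactant end of the path at ωB97M-V/def2-TZVP//B3LYP-D3(BJ)/def2-SVP in the gas phase. The blind forecast of 47.0 kcal/mol for the barrier in electronic energy above the minimum at the reactant end of the path at B3LYP-D3(BJ)/def2-SVP in the gas phase was 7.8 kcal/mol too low.

Do the two ring bonds change together, or one after the other? At the transition state, O8-C1 and C3-C9 are about equally far along. C3-C9 reaches half of its change at 52% of the stretch of the path in which the bonds change, and O8-C1 reaches half of its change at 50% of that stretch. The two bonds thus change more nearly together than forecast, and the guess that O8-C1 would let go only on the far side of the transition state does not hold. Regarding the sequence, the blind forecast that C3-C9 would change before O8-C1 along the path stays open: the calculation does not settle it. The forecast that the path would run in two stages does not hold: the path has a single stage.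

The next place to look is the far side of the transition state, at the same two ring bonds. At 74% of the stretch of the path in which the bonds change the electronic energy at B3LYP-D3(BJ)/def2-SVP in the gas phase is 51.3 kcal/mol above the minimum at the reactant end of the path, with C3-C9 at 2.27 Å (bond order 0.19), O8-C1 at 2.06 Å (0.17). The point at 74% of that stretch is not the path's end: its energy stands 24.2 kcal/mol above the minimum at the product end of the path. The step carries a reaction energy in electronic energy between the minima at the two ends of the path at B3LYP-D3(BJ)/def2-SVP in the gas phase that comes to 27.1 kcal/mol.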